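A: Look at the left side of `CC[C@@:6]1(C2CCCC2)[CH2:5][C:2](=O)[O:4]1>>CC[C:6](C1CCCC1)=[CH2:5].O=[C:2]=[O:4]`: C6 carries an ethyl group and a cyclopentyl group, and it is bonded to the ring oxygen O4 and to the methylene carbon C5.

B: And next to C5?

A: C5 bears two hydrogens and nothing else outside the ring. Its other neighbour is C2, the carbonyl carbon, which holds an exocyclic oxygen and closes the ring through O4.

B: So the reactant is a four-membered lactone?

A: Yes, with three carbons and one oxygen in the ring, and C6 is a stereocentre as drawn.

B: What stands on the right side?

A: Two molecules: the alkene `C=C(CC)C1CCCC1` and carbon dioxide, `O=C=O`.

B: Which bonds must go to get there?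

A: Two ring bonds break, C5-C2 and C6-O4.

B: And the other two ring bonds?

A: C5-C6 rises to a double bond in the alkene, and O4-C2 rises to a double bond in carbon dioxide.

B: So one molecule becomes two, and the ring carbons are divided between them: C6 and C5 in the alkene, C2 in carbon dioxide?

A: Exactly. The exocyclic oxygen stays on C2, and O4 is the other oxygen of carbon dioxide.

B: Where do the substituents end up?

A: C6 keeps the ethyl and cyclopentyl groups and C5 keeps its two hydrogens, so the alkene has both groups on one carbon and a methylene end on the other.

B: And the stereocentre?

A: It is gone. The alkene as drawn has no stereocentre.

B: How high is the climb for this ring cleavage?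

A: No structure was relaxed in a solvent: each number there rests on single points at the gas-phase geometries and is set against the gas phase; energies are electronic, at B3LYP-D3(BJ)/def2-SVP, the barrier counted from the minimum at the reactant end of the path; 0.5 kcal/mol or less counts as about the same.

B: For this step the calculation finds a barrier of 31.9 kcal/mol in the gas phase.

A: For acetonitrile, the conductor-like model lowers the barrier by 4.3 kcal/mol; SMD lowers it by 3.8 kcal/mol.

B: For toluene, the conductor-like model lowers the barrier by 2.2 kcal/mol; SMD lowers it by 1.7 kcal/mol.

A: In the conductor-like model the barrier comes out 2.1 kcal/mol lower in acetonitrile than in toluene.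

B: The charges are IAO charges.

A: The labelled atoms are the ring atoms of the reactant as drawn, C2, O4, C5 and C6; at them C5-C2 and C6-O4 break, and C5-C6 and O4-C2 rise to double bonds.

B: At the transition state the labelled atoms bear 0.28 e more charge, signs aside, than at the reactant end of the path.

A: Take 100 steps computed alike whose labelled atoms bear over 0.10 e more charge, signs aside, at the transition state: acetonitrile in the conductor-like model lowers the barrier in 71 of them, leaves it about the same in 20 and raises it in 9; this step is among the 71 with the lower barrier; in SMD acetonitrile lowers this step's barrier.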